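What can you tell me about the barrier of this step, and what do I allow for on a next step of its kind?

Let us begin with what sits on the reacting atoms in `CS(=O)(=O)[N:1]=[N+:7]=[N-:9].Cc1ccc(C[C:3]#[CH:8])cc1>>Cc1ccc(C[c:3]2[n:1](S(C)(=O)=O)[n:7][n:9][cH:8]2)cc1`. The molecule `CS(=O)(=O)[N:1]=[N+:7]=[N-:9]` is methanesulfonyl azide: a chain of three nitrogens, N1, N7 and N9, with the sulfur of the methanesulfonyl group bonded to N1. N7 carries the formal positive charge and N9 the formal negative charge, and N9 is the open end of the chain, with no substituent on it. The molecule `[CH:8]#[C:3]Cc1ccc(C)cc1` is a terminal alkyne. C8 bears a hydrogen. C3 bears a methylene group, and that methylene links it to a benzene ring with a methyl group para to the methylene.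

The step drawn here, read from left to right, is a 1,3-dipolar cycloaddition of an azide to an alkyne.

Two bonds form, N1-C3 and N9-C8. Each joins an end of the azide chain to a carbon of the alkyne: N1, with its sulfonyl group, goes to C3, the carbon with the methylene group, and the open end N9 goes to C8, the carbon with the hydrogen. The triple bond between the two carbons gives way to a ring bond. The product `Cc1ccc(C[c:3]2[cH:8][n:9][n:7][n:1]2S(C)(=O)=O)cc1` has a new five-membered triazole ring, made of the three nitrogens and the two alkyne carbons; in it N1 bears the methanesulfonyl group, C3 the methylene group, C8 the hydrogen, and N9 only its two ring neighbours. Its drawing carries no formal charges.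

Gas phase, electronic energies, barriers from the complex of the two partners; the geometries come from B3LYP-D3(BJ)/def2-SVP. +4.2 kcal/mol: by so much this step's barrier moves from B3LYP-D3(BJ)/def2-SVP, 18.9 kcal/mol, to ωB97M-V/def2-TZVP, 23.1 kcal/mol. Computed alike, 93 steps of its class show a median move of +3.9 kcal/mol; eight of ten are found in the span from +3.0 kcal/mol to +5.0 kcal/mol: this step lies inside that span. Take the barrier at B3LYP-D3(BJ)/def2-SVP of a next step computed alike and add the median of its class; the barrier at ωB97M-V/def2-TZVP should lie within 1.1 kcal/mol of that: for eight of ten or more of the counted steps the allowance was enough. With nothing added this step's barrier at B3LYP-D3(BJ)/def2-SVP lies 4.2 kcal/mol from the one at ωB97M-V/def2-TZVP; the class's median brings it to 22.8 kcal/mol, which is 0.3 kcal/mol off: within the allowance. This step belongs to the 93 steps counted.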